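How do I read the step `CS[C:8](=[S:7])[O:4][CH2:6][CH2:9]C(F)(F)C(F)(F)F>>CS[C:8]([SH:7])=[O:4].FC(F)(F)C(F)(F)[CH:9]=[CH2:6]`, and how far does its barrier depend on the kind of calculation behind it?

Start with the bonds that have to be made and broken: H9-S7 forms, while H9-C9 and C6-O4 break. As drawn, from left to right, this step is a Chugaev elimination.

Now take the one reactant, `CS[C:8](=[S:7])[O:4][CH2:6][CH2:9]C(F)(F)C(F)(F)F`, atom by atom. It is a dithiocarbonate. The central carbon C8 has three neighbours: the sulfur of a methylthio group on a single bond, S7 on a double bond, and O4 on a single bond. O4 is joined to the methylene carbon C6, and C6 is joined to a second methylene carbon, C9. C9 holds H9, one further hydrogen and a pentafluoroethyl group. All five fluorines stand on the two carbons of that group, and none stands on C6 or C9. S7 bears no hydrogen in the reactant.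

The hydrogen H9 starts on carbon and ends on sulfur. Follow the chain that connects them: S7, C8, O4, C6, C9, H9. At the saddle point these reacting atoms form a ring of six atoms.

Two molecules come out of the step, and each carries something new. In `CS[C:8]([SH:7])=[O:4]`, O4-C8 rises to a double bond and C8-S7 drops to a single bond; S7 now bears the former H9, and the methylthio group stays on C8. In `FC(F)(F)C(F)(F)[CH:9]=[CH2:6]`, C9-C6 rises to a double bond; C6 is a methylene end, and C9 holds one hydrogen and the pentafluoroethyl group.

Geometries from B3LYP-D3(BJ)/def2-SVP; on them electronic energies in the gas phase, barriers from the reactant at its lowest located minimum. 39.6 kcal/mol at B3LYP/def2-SVP, 40.1 kcal/mol at B3LYP-D3(BJ)/def2-SVP: this step's barrier moves by +0.5 kcal/mol between the two. Eight of ten of the 94 steps of its class computed alike show a move between -1.6 kcal/mol and +0.8 kcal/mol, with a median of -0.5 kcal/mol: this step lies inside that span. Between B3LYP/def2-SVP and B3LYP-D3(BJ)/def2-SVP the class's median move is small, -0.5 kcal/mol: on a next step of this class computed alike it is the allowance that counts: 1.3 kcal/mol around the barrier at B3LYP/def2-SVP with the median added, as in eight of ten or more of these steps. For this step too the sum came within the allowance: 39.1 kcal/mol, 1.0 kcal/mol from its barrier at B3LYP-D3(BJ)/def2-SVP; taken as it is, the barrier at B3LYP/def2-SVP misses that at B3LYP-D3(BJ)/def2-SVP by 0.5 kcal/mol; this step is itself among the 94 steps counted.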